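Student: How high is the barrier of this step, and by how much does the number differ from level to level?

Tutor: Start from the drawing, `CC(C)/[CH:1]=[S+:8]/[O-:7].Fc1ccccc1[CH:9]=[CH2:3]>>CC(C)[C@H:1]1[S:8][O:7][CH2:3][C@@H:9]1c1ccccc1F`, where two bonds have to be made: C1-C9 and O7-C3. None has to be broken outright: C1-S8 drops to a single bond, and C9-C3 drops to a single bond. C1 carries the isopropyl group and is joined to S8, which carries O7. C9 carries the fluorophenyl ring, and C3 is the methylene end of the alkene. The product has a ring of five atoms: C1, S8, O7, C3 and C9. The step drawn here, read from left to right, is a 1,3-dipolar cycloaddition of a sulfine (a thiocarbonyl oxide) to an alkene. At the transition state the reacting atoms form a ring of five atoms, and its shape is exo.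

The saddle point and the minima on both sides were optimised at B3LYP-D3(BJ)/def2-SVP, and each other level is a single point on those same geometries. You asked for a number, and a barrier is always a barrier at some level. One convention for the energies: what follows is electronic energy at B3LYP-D3(BJ)/def2-SVP in the gas phase wherever nothing else is named, with each barrier counted from the separated molecules. Three questions are open. What does the dispersion term do to the barrier? What does a change of basis set alone do? What does a change to another functional do on top of that?

Take them in that order, the shifts ahead of the barriers. At B3LYP-D3(BJ)/def2-SVP, in electronic energy, the D3(BJ) dispersion term lowers the barrier, counted from the separated molecules, by 10.8 kcal/mol. Next, the basis set changes and the rest of the level stays. Going from B3LYP-D3(BJ)/def2-SVP to B3LYP-D3(BJ)/6-31G(d)//B3LYP-D3(BJ)/def2-SVP, in electronic energy in the gas phase, moves the barrier, counted from the separated molecules, by 0.5 kcal/mol, which counts as about the same. A second basis set comes next, and going from B3LYP-D3(BJ)/def2-SVP to B3LYP-D3(BJ)/def2-TZVP//B3LYP-D3(BJ)/def2-SVP, in electronic energy in the gas phase, raises the barrier, counted from the separated molecules, by 9.4 kcal/mol. Then another functional enters on that same basis set: going from B3LYP-D3(BJ)/def2-SVP to ωB97X-D/def2-TZVP//B3LYP-D3(BJ)/def2-SVP, in electronic energy in the gas phase, raises the barrier, counted from the separated molecules, by 14.4 kcal/mol.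

Now the barriers themselves, in the same order of levels, with the geometry's own level at the head. With the saddle point and the minima on both sides kept as optimised at B3LYP-D3(BJ)/def2-SVP, the barrier in electronic energy above the separated molecules in the gas phase comes to 6.8 kcal/mol at B3LYP-D3(BJ)/def2-SVP, 17.7 kcal/mol at B3LYP/def2-SVP, 7.3 kcal/mol at B3LYP-D3(BJ)/6-31G(d), 16.2 kcal/mol at B3LYP-D3(BJ)/def2-TZVP and 21.2 kcal/mol at ωB97X-D/def2-TZVP.

The other number for this step is the energy between its two sides, in the same order of levels. At the head stands a reaction energy in electronic energy between the separate, relaxed molecules of the two sides at B3LYP-D3(BJ)/def2-SVP in the gas phase that comes to -43.7 kcal/mol. Next comes a reaction energy in electronic energy between the separate, relaxed molecules of the two sides at B3LYP/def2-SVP//B3LYP-D3(BJ)/def2-SVP in the gas phase that comes to -33.6 kcal/mol. Then comes a reaction energy in electronic energy between the separate, relaxed molecules of the two sides at B3LYP-D3(BJ)/6-31G(d)//B3LYP-D3(BJ)/def2-SVP in the gas phase that comes to -42.7 kcal/mol. After that comes a reaction energy in electronic energy between the separate, relaxed molecules of the two sides at B3LYP-D3(BJ)/def2-TZVP//B3LYP-D3(BJ)/def2-SVP in the gas phase that comes to -24.9 kcal/mol. The list closes with a reaction energy in electronic energy between the separate, relaxed molecules of the two sides at ωB97X-D/def2-TZVP//B3LYP-D3(BJ)/def2-SVP in the gas phase that comes to -31.2 kcal/mol.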